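`OC(O[CH2:2]O)[CH:3]=[O:4]`

What does this step do to its atoms, and what does the calculation say of its barrier?

The bonds change in a ring of four atoms at the saddle point, C2, C3, O4 and H2, and the reaction as drawn is `OC(O[CH2:2]O)[CH:3]=[O:4]>>OC1O[CH:2](O)[CH:3]1[OH:4]`. This step is classed by the bonds that change in it: a carbon-carbon bond forms, a hydrogen-oxygen bond forms, a carbon-hydrogen bond breaks and a carbon-oxygen double bond becomes a single bond; the other members are steps that start from one molecule, taken from two public data sets and computed anew, that share this pattern. In the steps of one class the same bonds change and the same ones share an atom; the members have at most 10 non-hydrogen atoms.

Start at the aldehyde end of the open chain of the reactant: C3 carries a hydrogen and a double bond to O4. Its other neighbour is an unlabelled carbon that bears a hydroxyl group and a hydrogen. From that carbon an ether oxygen links to C2, a methylene carbon with a hydroxyl group of its own, and H2 is one of the two hydrogens on C2. C2 and C3 stand at the two ends of a chain of four atoms, with the unlabelled carbon and the ether oxygen between them. In the step, C2-H2 breaks and O4-H2 forms. C2-C3 forms as a new bond between the two ends of that chain, and C3-O4 drops to a single bond. The product holds a new four-membered ring of three carbons and one oxygen. In it C2 bears a hydroxyl group and one hydrogen, and C3 bears one hydrogen and the new hydroxyl group of O4.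

Measured from the minimum at the reactant end of the path, the two barriers share one level, B3LYP-D3(BJ)/def2-SVP, which also gave geometries and harmonic frequencies; the gas counts as ideal, 1 atm, 298.15 K; in this class one molecule passes through the saddle point. Three terms lead from the electronic barrier to the free energy of activation: zero-point energy, thermal enthalpy, and minus the temperature times the entropy, each as a change. A correction of -3.2 kcal/mol leads from this step's barrier of 87.3 kcal/mol in electronic energy to 84.1 kcal/mol in free energy. 96 of this class's steps give a median correction of -2.3 kcal/mol; their middle four fifths span -3.3 kcal/mol to -1.1 kcal/mol; the step told here lies inside that range. With 2.3 kcal/mol taken off, the electronic barrier met the barrier in free energy within 1.2 kcal/mol in at least four of five counted steps; the same serves for a further step of the class. Tried on this step: 87.3 kcal/mol with 2.3 kcal/mol taken off comes to 85.0 kcal/mol; the calculation gives 84.1 kcal/mol: 0.9 kcal/mol off, inside the margin.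

How often such an estimate holds was counted on some computed cases of the class; for further cases it may hold less often.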